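Which way does the barrier of this ring opening move between two kinds of calculation, and what do I allow for on a next one?

Let us begin with the groups the drawing places around the ring: `C[C:6]1=[C:9](C)[C@@H:5](c2cccnc2)[C:8]1=O>>C[C:6](/[C:9](C)=[CH:5]/c1cccnc1)=[C:8]=O`. As drawn, from left to right, this step is an electrocyclic ring opening of a cyclobutenone to a vinylketene.

The reactant has a four-membered ring of four carbons: C6, C9, C5 and C8. C6 and C9 are joined by the ring double bond, and each of them bears a methyl group. C5 is the saturated carbon of the ring. It bears a hydrogen and a pyridyl group, and it is a stereocentre, drawn with a defined configuration. The pyridyl group is attached through a ring carbon that has one carbon between it and the ring nitrogen. C8 is the carbonyl carbon, double-bonded to its oxygen and joined to both C6 and C5. The carbonyl carbon therefore has a methyl-bearing alkene carbon on one side and the pyridyl-bearing carbon on the other.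

Now for the bonds. C8-C5 breaks, and the four-membered ring opens there. C8-C6 rises to a double bond, C9-C5 rises to a double bond, and C6-C9 drops to a single bond.

The new features of the product are two double bonds. C8 now stands between its oxygen and C6, with a double bond to each. C5 now bears its hydrogen and pyridyl group on a double bond to C9, and it is no longer a stereocentre. That double bond is drawn with the pyridyl group and C6 on opposite sides.

On geometries from B3LYP-D3(BJ)/def2-SVP throughout: electronic energies in the gas phase, with barriers from the minimum at the reactant end of the path. This step's barrier is 25.5 kcal/mol at M06-2X/def2-TZVP and 27.2 kcal/mol at ωB97M-V/def2-TZVP: it moves by +1.7 kcal/mol. For that change the class's median is +0.9 kcal/mol over 91 steps computed alike; eight of ten lie between +0.6 kcal/mol and +1.5 kcal/mol; this step lies over the upper end of that span. For a next step of this class computed alike: add the class's median to the barrier at M06-2X/def2-TZVP and allow for 0.6 kcal/mol: so near the sum came to the barrier at ωB97M-V/def2-TZVP in eight of ten or more of these steps. For this step the sum did not come within the allowance: 26.4 kcal/mol, 0.8 kcal/mol from its barrier at ωB97M-V/def2-TZVP.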